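Question: for the rearrangement `C[C:3]1(/[C:8](N)=[O+:5]\[O-:4])C[CH2:9]1>>C[C:3]1=[C:8](N)[O:5][O:4][CH2:9]C1`, follow the changing bonds along the reaction path and state where the transition state lies and how high the barrier is.

Two bonds carry the change as drawn. C9-O4 forms, and C9-C3 breaks. In the reactant `C[C:3]1(/[C:8](N)=[O+:5]\[O-:4])C[CH2:9]1`, C3 is a ring atom of a three-membered carbon ring. It bears a methyl group and the carbon C8. C9 is one of the two methylene members of that small ring. C8 bears an amino group and is drawn with a double bond to O5, which has a formal positive charge. O5 is bonded in turn to the terminal O4, which has a formal negative charge. In the product `C[C:3]1=[C:8](N)[O:5][O:4][CH2:9]C1`, the three-membered ring is gone and a six-membered ring stands in its place. That ring holds the chain O5, O4, C9, then the other methylene carbon, then C3 and C8. Two further bonds change with this in the drawings. C8-C3 rises to a double bond. C8-O5 drops to a single bond. The reacting atoms C3, C8, O5, O4 and C9 make up a ring of five atoms at the transition state.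

The open questions are these. Where on the path does the transition state lie? Which of the two bonds at C9 has come further there? How high is the barrier?

Two conventions are needed for what comes next: by bond order is meant the Wiberg bond order in the IAO basis, and energies are given in electronic energy at B3LYP-D3(BJ)/def2-SVP in the gas phase, unless something else is named, and a barrier is counted from the minimum at the reactant end of the path.

The walk starts on the reactant side, and the things to look at are the distance from C9 to the terminal oxygen and the ring bond from C9 to the quaternary carbon. The calculation gives that at 24% of the stretch of the path in which the bonds change the electronic energy at B3LYP-D3(BJ)/def2-SVP in the gas phase is 25.3 kcal/mol above the minimum at the reactant end of the path, with C9-O4 at 2.43 Å (bond order 0.15), C9-C3 at 1.92 Å (0.64).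

The next thing to look for is the top of the profile. According to the calculation, the transition state comes at 41% of the stretch of the path in which the bonds change, and judged by how far the bond changes have come, the transition state is central. As for the two bonds at C9, at the transition state, C9-C3 is further along than C9-O4. Each bond also has its own midpoint: C9-C3 is half changed at 39% of the stretch of the path in which the bonds change, and C9-O4 is half changed at 55% of that stretch. On the form of the profile, the calculation finds that the path has a single stage.

Now the height. For the path itself the calculation gives a barrier of 30.5 kcal/mol in electronic energy above the minimum at the reactant end of the path at B3LYP-D3(BJ)/def2-SVP in the gas phase. A single-point energy on the same geometries gives a barrier of 36.1 kcal/mol in electronic energy above the minimum at the reactant end of the path at ωB97M-V/def2-TZVP//B3LYP-D3(BJ)/def2-SVP in the gas phase.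

What remains is the product end, where the same two distances at C9 are to be read again, along with the energy. There the calculation gives that at 98% of the stretch of the path in which the bonds change the electronic energy at B3LYP-D3(BJ)/def2-SVP in the gas phase is -12.3 kcal/mol above the minimum at the reactant end of the path, with C9-O4 at 1.57 Å (bond order 0.87), C9-C3 at 2.30 Å (0.03).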